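`CO[C:9](C)=[C:1]=O.COC(OC)[CH:4]=[O:8]>>COC(OC)[C@@H:4]1[C@@:9](C)(OC)[C:1](=O)[O:8]1`

`CO[C:9](C)=[C:1]=O.Fc1cc(F)cc([CH:4]=[O:8])c1>>CO[C@:9]1(C)[C:1](=O)[O:8][C@H:4]1c1cc(F)cc(F)c1`

Taken from left to right as drawn, each of the two reactions is a [2+2] cycloaddition of a ketene with a carbonyl compound to a beta-lactone.

One change separates the two reactions: C4 carries a dimethoxymethyl group in the dimethoxymethyl member and a 3,5-difluorophenyl group in the 3,5-difluorophenyl member. Left-hand side, both members: the ketene, where C9 carries a methoxy group and a methyl group and is double-bonded to C1, plus an aldehyde, where C4 is double-bonded to O8 and carries a hydrogen and the changed group. Right-hand side, both members: one molecule, the beta-lactone, built on a four-membered ring. Going round, that ring is C4, C9, C1, O8. Two bonds are new on the right. C9-C4 forms between the ketene's methoxy-bearing carbon and the aldehyde carbon. C1-O8 forms between the ketene's central carbon and the aldehyde oxygen. C9-C1 drops to a single bond. C4-O8 drops to a single bond. Neither of those two atom pairs comes apart.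

Now the changed group. On both sides of each reaction it sits directly on C4, an atom whose bonds change: an aldehyde substituent on the left, a ring substituent on the right. In the dimethoxymethyl member, the carbon bonded to C4 bears the two methoxy groups, whose oxygens stand further off. In the 3,5-difluorophenyl member, C4 is bonded to a carbon of the benzene ring, and the two fluorines stand further off still, on the two meta carbons of that ring.

A reaction energy is, for both members, the difference between the separate, relaxed molecules of the two sides, left-hand side subtracted from right-hand side; what is compared throughout is the electronic reaction energy in the gas phase; structures are not part of the comparison: reactants and products are those optimised at B3LYP-D3(BJ)/def2-SVP for both levels; two reaction energies within 1.0 kcal/mol of each other are too close to call; otherwise the more negative one is named as the lower. The dimethoxymethyl member has a reaction energy of -44.0 kcal/mol at M06-2X/def2-TZVP, the 3,5-difluorophenyl member one of -40.1 kcal/mol, so that the dimethoxymethyl member lies 3.9 kcal/mol lower. At ωB97M-V/def2-TZVP the dimethoxymethyl member shows a reaction energy of -46.5 kcal/mol, the 3,5-difluorophenyl member one of -42.5 kcal/mol, so that the dimethoxymethyl member lies 4.0 kcal/mol lower. The difference, the 3,5-difluorophenyl member's reaction energy less the dimethoxymethyl member's, is what a formal exchange would cost or give: the 3,5-difluorophenyl member's reaction forwards together with the dimethoxymethyl member's backwards. From M06-2X/def2-TZVP to ωB97M-V/def2-TZVP, -2.5 kcal/mol is the shift of the dimethoxymethyl member's reaction energy and -2.4 kcal/mol that of the 3,5-difluorophenyl member's; that takes the difference from +3.9 kcal/mol to +4.0 kcal/mol: a change of 0.1 kcal/mol. For this class the count runs over 461 pairs, which draw on 357 reactions: a pair's difference changes by a median of 0.3 kcal/mol, against 1.6 kcal/mol for a reaction energy alone, both as sizes; in eight pairs out of ten the change is 0.5 kcal/mol or less; for the 388 pairs that can be ranked at M06-2X/def2-TZVP, the ranking at ωB97M-V/def2-TZVP is the same in 384, reversed in none and too close to call in 4; this pair is one of the pairs counted for the class. Given a further pair from this class, estimate the difference at ωB97M-V/def2-TZVP by the one at M06-2X/def2-TZVP; eight times out of ten the two lie within 0.5 kcal/mol; the ranking is kept in 384 of 388 ranked pairs; for a single reaction energy the median shift is 1.6 kcal/mol: at least twice a difference's 0.3 kcal/mol; the counts compare one setting with the other and give no verdict on either level. Carried over unchanged, this pair's difference would be off by 0.1 kcal/mol, within the 0.5 kcal/mol allowed; the ranking is the same both times: the dimethoxymethyl member lies lower at M06-2X/def2-TZVP and at ωB97M-V/def2-TZVP.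

How often such an estimate holds was counted on some computed cases of the class; for further cases it may hold less often.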